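Bonds to make and break, read straight off `C/[CH:4]=[CH:5]/[CH2:2][SiH2:8]c1ccc(F)cc1>>C[C@@H:4]([CH:5]=[CH2:2])[SiH2:8]c1ccc(F)cc1`: Si8-C4 forms and Si8-C2 breaks. As drawn, from left to right, this step is a 1,3-silyl shift of an allylsilane.

Notes on the reactant. It is a silane whose silicon, Si8, carries two hydrogens, a para-fluorophenyl group and a carbon chain, and the chain is attached through C2. C2 is a methylene carbon: two hydrogens, plus its bonds to Si8 and C5. C5 and C4 are the two alkene carbons, each with one hydrogen. The double bond between them is drawn trans, with C2 on C5 and a methyl group on C4 on opposite sides. So the three carbons C2, C5 and C4 form the allyl unit, and silicon starts on the end of that unit with no methyl group. The end it has to finish on is C4, the carbon with the methyl group.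

The aryl ring stays out of the bond changes. Its fluorine remains para to silicon, its ipso carbon stays bonded to Si8, and the two hydrogens on Si8 stay put as well.

The allyl unit changes its double bond too: C2-C5 rises to a double bond, and C5-C4 drops to a single bond.

In the product, C4 bears Si8, the methyl group, one hydrogen and C5. Those are four different groups, and the new stereocentre is drawn as one configuration. C5 and C2 are now a terminal vinyl group, with C2 a methylene end free of silicon.

Both barriers are electronic energies in the gas phase, counted from the reactant at its lowest located minimum, on geometries from B3LYP-D3(BJ)/def2-SVP. From M06-2X/def2-TZVP to ωB97M-V/def2-TZVP this step's barrier goes from 44.7 kcal/mol to 45.9 kcal/mol: by +1.2 kcal/mol. Over 138 steps of the class, computed alike, that change has a median of +1.5 kcal/mol; its middle eight tenths run from +1.1 kcal/mol to +2.0 kcal/mol: this step lies inside that span. In eight of ten or more of these steps the class's median, added to the barrier at M06-2X/def2-TZVP, gave the barrier at ωB97M-V/def2-TZVP to within 0.5 kcal/mol: on a next step of the class computed alike allow for that much. For this step the sum is 46.2 kcal/mol and the barrier at ωB97M-V/def2-TZVP 45.9 kcal/mol: 0.3 kcal/mol apart, within the allowance; without the median added the miss is 1.2 kcal/mol; this step is one of the 138 steps counted.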